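`[N-:4]=[N+:9]=[O:5].C[Si](C)(C)O[CH:1]=[CH2:6]>>C[Si](C)(C)O[C@@H:1]1[O:5][N:9]=[N:4][CH2:6]1`

`[N-:4]=[N+:9]=[O:5].C1CC1[CH:1]=[CH2:6]>>C1CC1[C@@H:1]1[O:5][N:9]=[N:4][CH2:6]1`

Read from left to right, both reactions drawn here are of one class: each is a 1,3-dipolar cycloaddition of nitrous oxide to an alkene.

One group is changed between the two structures, and it sits on C1. The trimethylsiloxy member carries an oxygen there, and that oxygen is bonded onward to a silicon bearing three methyl groups. The cyclopropyl member carries a three-membered carbon ring, joined to C1 through one of its ring carbons. The rest of the two drawings is the same. In each alkene, C1 bears one hydrogen and the group, and C6 is an unsubstituted methylene end. Nitrous oxide is a chain of three atoms, N4, N9 and O5, with N9 in the middle; it is drawn with a positive formal charge on N9 and a negative one on N4. In both reactions two new bonds form: O5-C1 closes at one end of the chain and N4-C6 at the other. No bond breaks as drawn. C1-C6 drops to a single bond, and O5-N9 drops to a single bond. The changed group therefore stands directly on a reacting atom, C1, which takes the new bond to O5. Each product is a five-membered ring of C1, O5, N9, N4 and C6, with a double bond between N4 and N9. The group stays on C1, now a ring carbon.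

One set of geometries, from B3LYP-D3(BJ)/def2-SVP, serves both levels; for either member a barrier is the height above the separated molecules; a gap is called only where it is larger than 1.0 kcal/mol; the kind of energy and the medium stay the same throughout: electronic energy, in the gas phase.

At B3LYP-D3(BJ)/def2-SVP the barrier is 20.0 kcal/mol for the trimethylsiloxy member and 22.4 kcal/mol for the cyclopropyl member; the gap is 2.4 kcal/mol, and the lower barrier is the trimethylsiloxy member's.

The trimethylsiloxy member's barrier stands at 23.6 kcal/mol and the cyclopropyl member's at 25.2 kcal/mol at B3LYP-D3(BJ)/def2-TZVP: the trimethylsiloxy member has the lower one, by 1.6 kcal/mol.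

The barriers move by +3.6 kcal/mol for the trimethylsiloxy member and by +2.8 kcal/mol for the cyclopropyl member between B3LYP-D3(BJ)/def2-SVP and B3LYP-D3(BJ)/def2-TZVP; the gap, the cyclopropyl member's barrier less the trimethylsiloxy member's, goes from +2.4 kcal/mol to +1.6 kcal/mol: a move of 0.8 kcal/mol.

With 107 pairs of 124 reactions of this class counted, barriers move by 3.3 kcal/mol in the median, gaps by 0.3 kcal/mol, each taken without its sign; in eight of ten pairs the gap moves by 0.5 kcal/mol at most; among the 56 pairs with a called gap at B3LYP-D3(BJ)/def2-SVP the order is the same at B3LYP-D3(BJ)/def2-TZVP for 52, the other way round for none and too close to call for 4; this pair is among those counted.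

Turning to a further pair of the class, carry the gap over from B3LYP-D3(BJ)/def2-SVP to B3LYP-D3(BJ)/def2-TZVP unchanged and allow 0.5 kcal/mol, which covers eight cases of ten; a single barrier is another matter: its median move, 3.3 kcal/mol, is at least twice the gap's, 0.3 kcal/mol; how true either level is lies outside these numbers.

This pair's gap moves by 0.8 kcal/mol, beyond the 0.5 kcal/mol that eight of ten keep; the pair's order holds: the trimethylsiloxy member has the lower barrier at B3LYP-D3(BJ)/def2-SVP and at B3LYP-D3(BJ)/def2-TZVP.

How often such an estimate holds was counted on some computed cases of the class; for further cases it may hold less often.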